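Start with what the drawing alone allows. The reactant `Cl/[C:8](=[CH:2]/[CH:9]=[CH2:3])[CH:7]=[CH2:5]` is an open chain of six carbons carrying three double bonds, and a chlorine sits on C8, one of the two carbons of the middle double bond. C8 also bears the vinyl group made of C7 and C5; its partner C2 bears the other vinyl group, C9 and C3. The two chain ends, C3 and C5, are both methylene carbons with nothing on them except hydrogen. The product `Cl[C:8]1=[CH:7][CH2:5][CH2:3][CH:9]=[CH:2]1` is a six-membered ring, with the chlorine still on C8.

Which bonds have to change to get from one drawing to the other? C3-C5 forms, and it is the only new bond. C3-C9 drops to a single bond, as do C2-C8 and C7-C5. C9-C2 rises to a double bond, and so does C8-C7. Nothing breaks outright. The chlorine keeps its place and its bond throughout.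

That much is bookkeeping. What remains open needs numbers. How long is C3-C5 at the top of the path, and how much of a bond is it there? Where along the path does the top lie? How high is it? Does the path pass through one stage or through several?

Two conventions have to be fixed, or the numbers mean nothing. On the first: by bond order is meant the Wiberg bond order in the IAO basis. On the second: unless something else is named, an energy here is an electronic energy at B3LYP-D3(BJ)/def2-SVP in the gas phase, and a barrier is counted from the minimum at the reactant end of the path.

The question about stages comes before any single point, and in the calculation the path has a single stage. Now to the place of the top: the transition state lies at 49% of the stretch of the path in which the bonds change. A sceptic asks what that position is worth as a description of the bonding, and judged by how far the bond changes have come, the transition state is central.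

The thing to look at in the molecule at that place is the gap between the two methylene ends. There, 49% into the stretch of the path in which the bonds change, the electronic energy at B3LYP-D3(BJ)/def2-SVP in the gas phase stands at 19.4 kcal/mol above the minimum at the reactant end of the path; C3-C5 is 2.27 Å long (bond order 0.42).

How far along does the new bond pass the midpoint of its own change? The computed path says that C3-C5 reaches half of its change at 54% of the stretch of the path in which the bonds change.

Beyond the top, the same two quantities are worth asking for again: the distance between C3 and C5 and the energy that goes with it. On the product side, 73% into the stretch of the path in which the bonds change, the electronic energy at B3LYP-D3(BJ)/def2-SVP in the gas phase stands at 9.6 kcal/mol above the minimum at the reactant end of the path; C3-C5 is 1.99 Å long (bond order 0.80).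

What remains is the height itself, and whether it depends on the method used to evaluate it. The path's own top corresponds to a barrier in electronic energy above the minimum at the reactant end of the path at B3LYP-D3(BJ)/def2-SVP in the gas phase that comes to 19.4 kcal/mol. Re-evaluating the energy on the same geometries yields a barrier in electronic energy above the minimum at the reactant end of the path at ωB97M-V/def2-TZVP//B3LYP-D3(BJ)/def2-SVP in the gas phase that comes to 23.2 kcal/mol.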